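Student: How close can somebody get to this four-membered ring closure from the drawn structures alone?

The forecaster could see the two reactants, `O[C:4](O)=[O:5]` and `C[C:1](C)=[CH2:2]`, and the product `C[C:1]1(C)[C:4](O)(O)[O:5][CH2:2]1`. It was also told which bonds change and what was being asked. It could see no energy, no length and no bond order. As drawn, C4 bears two hydroxyl groups and a double bond to O5, C1 bears two methyl groups, and C2 is the methylene end of the alkene. In the product C1-C4 and C2-O5 are new bonds, and a ring of four atoms is closed. C1-C2 drops to a single bond, and C4-O5 drops to a single bond as well.

The forecaster reasoned that a four-centre closure of two double bonds is electronically disfavoured. It therefore expected a high barrier, and it thought that the gas phase would allow little separation of charge to ease it. On the lengths, the forecaster argued that O5 should reach the methylene carbon C2 easily. The forecaster thought that positive character would then be left on C1, where the two methyl groups should stabilise it. The approach of C1 to C4 was expected to be hampered by the methyl groups on one side and the hydroxyl groups on the other. The forecaster concluded that C2-O5 should be the shorter and C1-C4 the longer of the two contacts. It pictured both new bonds as partly made with the ring not closed, and it expected a central transition state.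

The RGD1 data set gives the saddle point and the energies: electronic energies at B3LYP-D3/TZVP in the gas phase, each side as the set optimised it, each molecule on its own. Ours, on the set's geometries, are the bond orders (Wiberg, IAO basis) and the IAO charges, at B3LYP-D3(BJ)/def2-SVP. The set assigned the saddle point to this reaction with a trained classifier, and it reports no path followed from it at a DFT level.

Take the geometry of the four reacting atoms to begin with. The optimised saddle point has C1-C4 at 1.98 Å at the transition state. For this carbon-carbon contact, the forecast of 2.15 Å for C1-C4 came out 0.17 Å too long. The carbon-oxygen contact comes next, with C2-O5 at 1.99 Å. The forecast of 1.95 Å for C2-O5 came out 0.04 Å too short, which counts as a hit.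

Bond orders say how much of each new bond is there. On the shares: C1-C4 stands at 45% of its change in bond order, and C2-O5 stands at 36% of its change in bond order. Across both, the two forming bonds have made 40% of their change in bond order on average. The two former double bonds show a bond order of 1.26 for C1-C2 and a bond order of 1.23 for C4-O5. As to where the saddle point stands between the two sides, the blind forecast that the transition state would be central holds: the transition state is central.

Now the energies. The product side gives a 5.0 kcal/mol reaction energy. For the way back the data set has a reverse barrier above the product that comes to 48.7 kcal/mol. The forward direction has a barrier above the separate reactants that comes to 53.7 kcal/mol. On that height, the blind forecast of 48.0 kcal/mol for the barrier came out 5.7 kcal/mol too low. A second calculation, at the more reliable ωB97M-V/def2-TZVP//B3LYP-D3(BJ)/def2-SVP and with each molecule at its lowest located minimum, gives this step a forward barrier of 65.8 kcal/mol.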